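The bonds to be made and broken are read from the labels of `C[C@@H:4]1[C:3](=O)[CH:9]=[C:7]1C1CC1>>C/[CH:4]=[C:7](\C1CC1)[CH:9]=[C:3]=O`. As drawn, from left to right, this step is an electrocyclic ring opening of a cyclobutenone to a vinylketene. The reactant `C[C@@H:4]1[C:3](=O)[CH:9]=[C:7]1C1CC1` is a ketone whose four-membered ring holds one carbon-carbon double bond. The product `C/[CH:4]=[C:7](/[CH:9]=[C:3]=O)C1CC1` is an open chain that ends in a ketene and carries a cyclopropyl group. C3-C4 breaks, and this is the one link between atoms that is gone on the product side; no new link between atoms appears there. C3, the carbonyl carbon of the reactant, becomes the central carbon of the ketene as C3-C9 rises to a double bond. C9-C7 drops to a single bond, and C7-C4 rises to a double bond. C4 bears a methyl group and is a stereocentre as drawn, and that stereocentre is lost in the product. C7 bears the cyclopropyl group, and the product is drawn with the methyl group on the same side of the C7-C4 double bond as the cyclopropyl group. The level is B3LYP-D3(BJ)/def2-SVP in the gas phase, for geometries and harmonic frequencies too; each reaction energy is the difference between the reactant and the product, each at its lowest located minimum: what the product side has, less what the reactant side has; throughout this class one molecule becomes another; each species counts as an ideal gas at 1 atm, 298.15 K. In electronic energy the reaction energy is 0.8 kcal/mol, in free energy -1.3 kcal/mol: this step's correction comes to -2.1 kcal/mol. The entropy term alone comes to -1.3 kcal/mol: as many molecules leave as entered, and what changes is mostly vibration; zero-point energy and thermal enthalpy make up the other -0.8 kcal/mol of the correction. Taking every class together, over 14,077 computed steps in which one molecule becomes another, none larger than 26 non-hydrogen atoms, the correction has a median of 0.0 kcal/mol, and four in five lie between -1.7 kcal/mol and +2.8 kcal/mol; for any such step of a class not counted here the electronic reaction energy stands as the estimate; margin 2.8 kcal/mol. Among 919 counted steps of this class the median correction is -1.8 kcal/mol; -2.7 kcal/mol to -0.9 kcal/mol holds four in five; this step's own correction lies inside that range. Knowing the class sharpens the estimate: take 1.8 kcal/mol off the electronic reaction energy of a further step to reach the one in free energy, margin 0.9 kcal/mol, that range's farthest reach from its median; the two margins come from how far the corrections scatter; the error of the level itself is in neither. On this step the coarser rule adds nothing: 0.8 kcal/mol against -1.3 kcal/mol computed, 2.1 kcal/mol apart, inside the coarser rule's margin of 2.8 kcal/mol. The class's rule yields 0.8 kcal/mol less 1.8 kcal/mol, that is -1.0 kcal/mol, and leaves 0.3 kcal/mol to the computed -1.3 kcal/mol: inside the class's margin of 0.9 kcal/mol; on this step the class's rule is the closer of the two.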